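The forecaster could see the two drawn structures, the bonds that change, and the level and medium asked about; it could see no energy, no length and no bond order from the calculation. The starting molecule is `Cn1cncn1`, a five-membered ring with three nitrogen atoms and a methyl group. With its reacting atoms labelled it reads `c1n[cH:2][n:7][n:1]1[CH3:8]`. The methyl carbon C8 is bonded to the ring nitrogen N1, and N1 is bonded in the ring to N7, which carries no hydrogen. In the product, `c1n[cH:2][nH:7][n+:1]1[CH2-:8]`, N7 carries the former H8, N1 has a formal positive charge and C8 has a formal negative charge. As drawn, C8-H8 breaks and N7-H8 forms, while C8 and N7 are joined to each other only through N1.

The forecaster reasoned that H8 would have to bridge two atoms that share no bond with each other, inside a tight arrangement spanning C8, N1 and N7. It expected that the hydrogen could not lie on a line between the carbon it leaves and the nitrogen it reaches, and that overlap with both partners would be poor at once. The forecaster judged that this geometry should make the shift very costly. It also thought that the energy balance would work against the step. The carbon-hydrogen bond of the methyl group, which is in fact somewhat activated by the adjacent ring nitrogen, was mistakenly thought to be unactivated, and the negative carbon was expected to get only weak support from the neighbouring positive nitrogen. The forecaster inferred that the product should therefore lie high above the reactant, and that this would push the saddle point toward the product side. From that it expected a carbon-hydrogen bond substantially stretched and a nitrogen-hydrogen bond already rather short at the saddle point. It further reasoned that N7 should be a somewhat weak base in this ring, which would add to the cost.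

The geometry comes into view at the bond that is given up. The optimised reactant has a C8-H8 distance of 1.10 Å at the reactant end of the path, and the saddle point has a C8-H8 distance of 1.81 Å at the transition state. On this distance, the forecast of 1.40 Å for C8-H8 is 0.41 Å shorter than the calculated value. For the bond to nitrogen the computed structures show an N7-H8 distance of 1.16 Å, against an N7-H8 distance of 1.01 Å at the product end of the path. The blind forecast of 1.25 Å for N7-H8 at the transition state is 0.09 Å longer than the calculated value and counts as a hit.

How far the two bonds have come is a matter of bond orders, and here by bond order is meant the Wiberg bond order in the IAO basis, by charge the IAO charge, at B3LYP-D3(BJ)/def2-SVP. The bond being given up retains a bond order of 0.29 for C8-H8 at the transition state, and the bond being made has a bond order of 0.60 for N7-H8. Expressed as progress, C8-H8 has made 69% of its change in bond order, and N7-H8 has made 67% of its change in bond order. In the calculation the two forming and breaking bonds have made 68% of their change in bond order on average. As for the course of the path, along the path C8-H8 and N7-H8 change together, and the path runs in two stages through a single transition state, with no minimum between them. The charge on the methyl carbon is -0.28 e on C8 at the reactant end of the path and -0.59 e on C8 at the transition state. Concerning the place of the saddle point on the path, the blind forecast that the transition state would be late holds: the transition state is late.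

The energies remain, and a convention is needed for them: barriers are counted from the minimum at the reactant end of the path; unless something else is named they are given in electronic energy, in the gas phase, at ωB97M-V/def2-TZVP//B3LYP-D3(BJ)/def2-SVP. Between its two ends the step has a reaction energy of 62.4 kcal/mol in electronic energy between the minima at the two ends of the path at ωB97M-V/def2-TZVP//B3LYP-D3(BJ)/def2-SVP in the gas phase. Two other functionals can be asked about the climb. One of them yields a barrier of 74.1 kcal/mol in electronic energy above the minimum at the reactant end of the path at B3LYP-D3(BJ)/def2-SVP in the gas phase. The other yields a barrier of 75.8 kcal/mol in electronic energy above the minimum at the reactant end of the path at M06-2X/def2-TZVP//B3LYP-D3(BJ)/def2-SVP in the gas phase. The calculation finally gives a barrier of 74.5 kcal/mol in electronic energy above the minimum at the reactant end of the path at ωB97M-V/def2-TZVP//B3LYP-D3(BJ)/def2-SVP in the gas phase. The blind forecast of 72.0 kcal/mol for the barrier in electronic energy above the minimum at the reactant end of the path at ωB97M-V/def2-TZVP//B3LYP-D3(BJ)/def2-SVP in the gas phase lies 2.5 kcal/mol under the calculated value.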